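How high is the barrier for this ring closure, and how far does the number differ from one calculation to the next?

Good question; let us take it slowly and start from the drawing: `Fc1ccc([C:3]#[N+:8][O-:2])cc1.C[C:1](F)=[CH2:9]>>C[C@:1]1(F)[O:2][N:8]=[C:3](c2ccc(F)cc2)[CH2:9]1`. Two partners stand on the left. In `[O-:2][N+:8]#[C:3]c1ccc(F)cc1` the atoms C3, N8 and O2 are joined in a row: C3 is triple-bonded to N8, N8 bears a formal plus charge, and O2 bears a formal minus charge. C3 also carries a benzene ring, and that ring has a fluorine atom in the para position. In `[CH2:9]=[C:1](C)F` a double bond joins C1 and C9. C1 bears a methyl group and a fluorine atom, and C9 is a bare methylene end with two hydrogens.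

Which end meets which? The product `C[C@@:1]1(F)[CH2:9][C:3](c2ccc(F)cc2)=[N:8][O:2]1` tells us: C3 is bonded to C9, and O2 is bonded to C1. Walk around the product from O2 through N8, C3 and C9 to C1 and back to O2, and you have counted a ring of five atoms. The benzene ring stays on C3. C1 keeps its methyl group and its fluorine atom and gains O2, so it has four different neighbours. C9 now stands between C3 and C1 in the ring, still with its two hydrogens.

Two new bonds close that ring: C3-C9 forms, and O2-C1 forms. C9-C1 drops to a single bond, and C3-N8 drops to a double bond. N8 and O2 stay joined, and as drawn their formal charges are gone. All of this is one reaction step. At its saddle point the reacting atoms form a ring of five atoms.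

Each number in a solvent rests on single points at the gas-phase geometries, in electronic energy at B3LYP-D3(BJ)/def2-SVP, and is set against the gas phase; the barrier is counted from the complex of the two partners; up to 0.5 kcal/mol counts as about the same. For this step the calculation gives a barrier of 17.4 kcal/mol in the gas phase. For acetonitrile, the conductor-like model lowers the barrier by 0.5 kcal/mol; SMD lowers it by 1.0 kcal/mol: the first counts as about the same as in the gas phase. For toluene, the conductor-like model lowers the barrier by 0.2 kcal/mol; SMD lowers it by 0.2 kcal/mol: both count as about the same as in the gas phase. Between the two solvents in the conductor-like model the barrier differs by 0.3 kcal/mol, which counts as about the same. By charge is meant the IAO charge. The labelled atoms are C1 and C9 of the double bond and C3, N8 and O2 of the other partner; at them C3-C9 and O2-C1 form, C9-C1 drops to a single bond, C3-N8 drops to a double bond, and O2-N8 is drawn as a single bond on both sides. At the transition state the labelled atoms bear about as much charge, signs aside, as at the reactant end of the path. Of every 100 steps computed alike whose labelled atoms bear about as much charge, signs aside, at the transition state, acetonitrile in the conductor-like model lowers the barrier in 51, leaves it about the same in 33 and raises it in 16: this step is one of the 33 with about the same barrier; in SMD acetonitrile lowers this step's barrier.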